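How far along its path does the saddle point of the step `COC(=O)[C:2]#[N+:1][N-:6]C.C[C:4]#[C:7]Br>>COC(=O)[c:2]1[n:1][n:6](C)[c:7](Br)[c:4]1C` lie, and where does that place it among the steps of its class?

The ring of the reacting atoms at the saddle point has five members: it runs from C2 to N1, N6, C7 and C4, and back to C2. As drawn, from left to right, this step is a 1,3-dipolar cycloaddition of a nitrile imine to an alkyne.

Three of these atoms belong to the nitrile imine `C[N-:6][N+:1]#[C:2]C(=O)OC`, where they form an open chain. C2 is joined to N1 by a triple bond, and N1 is joined to N6 by a single bond. As drawn, N1 carries the formal positive charge and N6 the formal negative charge. The other two atoms belong to the alkyne `C[C:4]#[C:7]Br`, where C4 and C7 share a triple bond.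

Two bonds form in this step, and each joins one molecule to the other. C2-C4 is a new bond from the carbon end of the chain to the alkyne carbon that bears the methyl group. N6-C7 is a new bond from the nitrogen end of the chain to the alkyne carbon that bears the bromine. The two ends of the chain are then linked through the two alkyne carbons, and the product `COC(=O)[c:2]1[n:1][n:6](C)[c:7](Br)[c:4]1C` is a pyrazole. C2-N1 and C4-C7, both drawn as triple bonds in the reactants, are drawn as ring bonds in the product. N1-N6 is drawn as a single bond in the nitrile imine and as a ring bond in the product. Nothing leaves: every atom of the two reactants is found in the product.

Four of the reacting atoms carry groups. C2 bears the ester group, a methyl ester bonded through its carbonyl carbon. N6 bears a methyl group, C4 bears a second methyl group, and C7 bears the bromine. N1 bears no group at all. All four groups stay on their atoms. In the product the bromine on C7 stands between the methyl group on N6 and the methyl group on C4, and the methyl group on C4 stands next to the ester group on C2.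

Counted from the complex of the two partners, the energies are electronic, at B3LYP-D3(BJ)/def2-SVP in the gas phase; how far a bond has come is measured by the share made of its change in Wiberg bond order from end to end of the path. The barrier comes to 11.7 kcal/mol, the reaction energy to -110.3 kcal/mol. The saddle point in numbers: C2-C4 2.39 Å (bond order 0.20) and N6-C7 2.41 Å (bond order 0.17). At the saddle point the two forming bonds have come 15% of their way on the mean; its class, 149 steps computed alike, has a median of 15%, with eight of ten from 13% to 17%: this step lies inside that span. Halved at the median of their reaction energies, -107.9 kcal/mol, these steps show a median of 14% at the saddle points of the more downhill half and of 16% in the other half: in this class the two halves do not part clearly; this step is of the more downhill half. Its class beside two others computed alike, in the order of their median reaction energies; each gives that median and the median of how far the bonds have come at the saddle points: this step's class, 149 steps: -107.9 kcal/mol, 15%; a cycloreversion of a primary ozonide to a carbonyl oxide and a carbonyl compound, 32 steps: -10.1 kcal/mol, 54%; a four-electron ring opening of a 1-azetine, 284 steps: -6.2 kcal/mol, 46%.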